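`CC(C)[C:9]#[N+:4][O-:5].CC[CH:1]=[S:3]`

I need two new bonds, C9-S3 and O5-C1, in `CC(C)[C:9]#[N+:4][O-:5].CC[CH:1]=[S:3]>>CC[C@H:1]1[O:5][N:4]=[C:9](C(C)C)[S:3]1`. As drawn, from left to right, this step is a 1,3-dipolar cycloaddition of a nitrile oxide to a thiocarbonyl group. Partner A is `CC(C)[C:9]#[N+:4][O-:5]`, which bears N4, O5 and C9, and partner B is `CC[CH:1]=[S:3]`, which bears C1 and S3. Nothing breaks outright as drawn. S3-C1 drops to a single bond. C9-N4 goes from a triple bond to a double bond in the drawing. N4-O5 is drawn single on both sides. Which groups sit on the reacting atoms? C9 bears the isopropyl group. C1 bears the ethyl group and one hydrogen. The new ring holds five atoms: C1, O5, N4, C9 and S3.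

How long are the new bonds at the saddle point? The optimised structure has lengths of 2.48 Å for C9-S3 and 2.30 Å for O5-C1 at the transition state. I set that beside C9-S3 measuring 1.78 Å at the product end of the path and O5-C1 measuring 1.43 Å. Now I want a measure of progress. The bond orders are of Wiberg's kind, in the IAO basis and the charges are IAO charges, at B3LYP-D3(BJ)/def2-SVP. Which new bond has come further? The bond order of C9-S3 at the transition state, 0.25, and that of O5-C1, 0.23, are about the same. C9-S3 and O5-C1 are about equally far along at the transition state. I look at the old bonds too and find C9-N4 with a bond order of 2.19 at the transition state, S3-C1 with a bond order of 1.64 and N4-O5 with a bond order of 1.38. Where does the saddle point lie between the two ends? On average the two forming bonds stand at 23% of their change in bond order, and the transition state is early. How many stages does the path have? Along the path the bonds change in one stage.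

Which partner gives electrons? Partner A has given up 0.06 e of charge at the transition state, and partner B has taken up 0.06 e of charge at the transition state. I check the frontier orbitals next. The gap from the HOMO of partner B to the LUMO of partner A at B3LYP-D3(BJ)/def2-SVP, 6.6 eV, is larger than the gap from the HOMO of partner A to the LUMO of partner B at B3LYP-D3(BJ)/def2-SVP, 4.7 eV.

Now the cost of bending each partner into shape. The level is ωB97M-V/def2-TZVP//B3LYP-D3(BJ)/def2-SVP in the gas phase, the energies are given in electronic energy and a barrier is counted from the separated molecules, unless something else is named. The electronic distortion energy of partner B at B3LYP-D3(BJ)/def2-SVP in the gas phase, 3.0 kcal/mol, is smaller than that of partner A, 12.1 kcal/mol. Next comes an electronic interaction energy of -17.9 kcal/mol between the two distorted partners at the transition state at B3LYP-D3(BJ)/def2-SVP in the gas phase.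

How high is the climb? The calculation gives a barrier of 1.3 kcal/mol above the separated molecules, in electronic energy at ωB97M-V/def2-TZVP//B3LYP-D3(BJ)/def2-SVP in the gas phase. I take the second reference point as well and get a barrier of 6.7 kcal/mol above the complex of the two partners, in electronic energy at ωB97M-V/def2-TZVP//B3LYP-D3(BJ)/def2-SVP in the gas phase. Where does the step end? I land at a reaction energy that comes to -50.2 kcal/mol between the separate, relaxed molecules of the two sides, in electronic energy at ωB97M-V/def2-TZVP//B3LYP-D3(BJ)/def2-SVP in the gas phase.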